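`COc1ccc([C@:1]2(C)[CH:5]=[CH:8][CH2:9][S:4]2(=O)=O)cc1>>COc1ccc(/[C:1](C)=[CH:5]/[CH:8]=[CH2:9])cc1.O=[S:4]=O`

`C[C@:1]1(c2ccncc2)[CH:5]=[CH:8][CH2:9][S:4]1(=O)=O>>C/[C:1](c1ccncc1)=[CH:5]\[CH:8]=[CH2:9].O=[S:4]=O`

Taken from left to right as drawn, the one reaction is a cheletropic loss of sulfur dioxide from a 3-sulfolene to a diene and so is the other.

The 4-methoxyphenyl member and the 4-pyridyl member differ in one group on C1: the 4-methoxyphenyl group in the one, the 4-pyridyl group in the other. On the left-hand side of each reaction stands one molecule, a five-membered ring of C1, C5, C8, C9 and S4, with two oxygen atoms on S4 and a double bond between C5 and C8. On the right-hand side stand two molecules: an open-chain diene with the carbon chain C1, C5, C8, C9, and sulfur dioxide, which holds S4 and its two oxygen atoms. For both reactions the bond changes are the same. The C1-S4 and C9-S4 bonds break, so the ring is gone. C1-C5 rises to a double bond, C8-C9 rises to a double bond, and C5-C8 drops to a single bond. The changed group is bonded directly to C1 on both sides of each reaction, so it sits on an atom whose bonds change. On the left-hand side C1 is a ring atom bonded to S4; on the right-hand side C1 is an end of the C1-C5 double bond. The part of the group that differs lies further off: the methoxy group stands on the aromatic ring carbon opposite the one bonded to C1, and in the 4-pyridyl group a ring nitrogen takes that position.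

One definition serves both members: right-hand side less left-hand side, taken between the separate, relaxed molecules of the two sides; structures are not part of the comparison: reactants and products are those of B3LYP-D3(BJ)/def2-SVP, and so are the harmonic frequencies; two reaction energies within 1.0 kcal/mol of each other are too close to call; otherwise the more negative one is named as the lower; the level B3LYP-D3(BJ)/def2-SVP and the gas phase are common to the four reaction energies; free energy is meant at 298.15 K, with each molecule as an ideal gas at 1 atm; both reactions split one molecule into two; the entropy gained with the new free motion enters only the free energy, with a minus sign. For the reaction energy in electronic energy the calculation returns 6.6 kcal/mol for the 4-methoxyphenyl member and 5.4 kcal/mol for the 4-pyridyl member, so that the 4-pyridyl member lies 1.2 kcal/mol lower. The reaction energies in free energy are -10.5 kcal/mol (the 4-methoxyphenyl member) and -11.6 kcal/mol (the 4-pyridyl member): the 4-pyridyl member is lower in reaction energy by 1.1 kcal/mol. Run the 4-pyridyl member's reaction forwards and the 4-methoxyphenyl member's backwards, on paper: the energy of that exchange is the 4-pyridyl member's reaction energy less the 4-methoxyphenyl member's. As the kind of energy changes, the 4-methoxyphenyl member's reaction energy shifts by -17.1 kcal/mol, the 4-pyridyl member's by -17.0 kcal/mol; the difference reads -1.2 kcal/mol in electronic energy and -1.1 kcal/mol in free energy and so changes by 0.1 kcal/mol. In this class, where 365 pairs of 285 reactions are counted, one reaction energy shifts by 16.4 kcal/mol and a pair's difference by 0.4 kcal/mol (median sizes); in eight pairs out of ten the difference changes by 0.8 kcal/mol at most; a lower member is named in electronic energy in 269 pairs; in free energy that member stays lower in 248, gives way in none, and the call is too close in 21; this pair is part of that count. Looking ahead to the next pair of this class, the difference in free energy can be put equal to the one in electronic energy, a rule that is off by 0.8 kcal/mol or less eight times out of ten; the ranking is kept in 248 of 269 ranked pairs; single reaction energies are shifted at least twice as much, 16.4 kcal/mol against 0.4 kcal/mol in the median; agreement between the two settings is counted; the accuracy of the harmonic treatment is a separate matter. Carried over unchanged, this pair's difference would be off by 0.1 kcal/mol, within the 0.8 kcal/mol allowed; the 4-pyridyl member stays the lower member, in electronic energy and in free energy.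

How often such an estimate holds was counted on some computed cases of the class; for further cases it may hold less often.

The electronic reaction energies are better taken from ωB97M-V/def2-TZVP, which on the same geometries gives +14.8 kcal/mol for the 4-methoxyphenyl member and +13.6 kcal/mol for the 4-pyridyl member.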